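`CC[C:6]#[N+:7][N-:9]C.N#C[C:4](C#N)=[CH2:5]`

Notes to self on what "the barrier" of this cycloaddition means. Bonds to track: C6-C4 forms and N9-C5 forms. Those are the two new bonds, and nothing is marked as breaking. C6-N7 is drawn triple in `CC[C:6]#[N+:7][N-:9]C` and drops to a double bond in the product. C4-C5 is the double bond of `N#C[C:4](C#N)=[CH2:5]`, where C4 carries both cyano groups and C5 is the methylene end; it drops to a single bond. The product `CC[C:6]1=[N:7][N:9](C)[CH2:5][C:4]1(C#N)C#N` is a five-membered ring, with the ethyl group on C6 and the methyl group on N9. At the saddle point the reacting atoms C6, N7, N9, C5 and C4 form a ring of five atoms.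

Questions to keep open while reading on. How high is the saddle point? Counted from where? How does the number move when the same geometries are evaluated with another method?

Convention before any energy: what follows is electronic energy at ωB97M-V/def2-TZVP on geometries from B3LYP-D3(BJ)/def2-SVP in the gas phase wherever nothing else is named, with each barrier counted from the separated molecules.

With that zero, the calculation gives a barrier in electronic energy above the separated molecules at ωB97M-V/def2-TZVP//B3LYP-D3(BJ)/def2-SVP in the gas phase that comes to -8.3 kcal/mol. Mind the sign when quoting it. What other starting point does the same saddle point have? The optimised path also has a barrier in electronic energy above the complex of the two partners at ωB97M-V/def2-TZVP//B3LYP-D3(BJ)/def2-SVP in the gas phase that comes to 1.2 kcal/mol. Always write down which zero goes with which number.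

Now the method, geometries untouched. Side by side: with the saddle point and the minima on both sides kept as optimised at B3LYP-D3(BJ)/def2-SVP, the barrier in electronic energy above the separated molecules in the gas phase comes to -11.0 kcal/mol at B3LYP-D3(BJ)/def2-SVP, -3.3 kcal/mol at B3LYP/6-31G(d), -8.2 kcal/mol at B3LYP-D3(BJ)/def2-TZVP, -10.4 kcal/mol at PBE0-D3(BJ)/def2-TZVP and -8.3 kcal/mol at ωB97M-V/def2-TZVP. The shifts are taken against the level of the geometry itself. For the plain functional with the Pople basis, in electronic energy in the gas phase, the change from B3LYP-D3(BJ)/def2-SVP to B3LYP/6-31G(d)//B3LYP-D3(BJ)/def2-SVP raises the barrier, counted from the separated molecules, by 7.8 kcal/mol. Keeping the functional and changing only the basis, in electronic energy in the gas phase, the change from B3LYP-D3(BJ)/def2-SVP to B3LYP-D3(BJ)/def2-TZVP//B3LYP-D3(BJ)/def2-SVP raises the barrier, counted from the separated molecules, by 2.8 kcal/mol. For the other hybrid, in electronic energy in the gas phase, the change from B3LYP-D3(BJ)/def2-SVP to PBE0-D3(BJ)/def2-TZVP//B3LYP-D3(BJ)/def2-SVP moves the barrier, counted from the separated molecules, by 0.6 kcal/mol, which counts as about the same.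

Last item, the distance between the two zeros at the level of the geometry: counted from the complex of the two partners the barrier in electronic energy at B3LYP-D3(BJ)/def2-SVP in the gas phase is 12.4 kcal/mol higher than counted from the separated molecules. Keep basis-set superposition in mind: with a double-zeta basis, partners that sit close use each other's basis functions, so the complex and the saddle point both come out a few kcal/mol too low relative to the separated molecules.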